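The reaction as drawn: `C(=C\c1ccccc1-c1ccccc1)/CC[C@H]1CCNC[CH:9]1.COC(=O)[CH:6]=[CH2:1]>>COC(=O)[CH:6][CH2:1][C@@H:9]1CNCC[C@@H]1CC/C=C/c1ccccc1-c1ccccc1`. The substrate holds a six-membered ring with one nitrogen. C9 is a ring carbon with one hydrogen and an open valence. One of its neighbours is a ring methylene attached to the nitrogen, and the other is a ring carbon that carries the side chain with its alkene and biphenyl group. In the methyl acrylate, C1 is the bare methylene end of the alkene, and C6 carries one hydrogen and the ester group. The change drawn is an attack of a carbon radical on an alkene with an acceptor group. The new bond is C9-C1, and C1-C6 drops to a single bond. In the product the open valence sits on C6, right beside the ester group.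

Two questions come straight from these drawings. How close are C9 and C1 in the transition structure, and how much has C1-C6 stretched there? The calculation gives C9-C1 measuring 2.34 Å at the transition state, set beside C9-C1 at 1.55 Å in the path's last minimum. The alkene bond comes out with C1-C6 at 1.33 Å at the reactant end, a C1-C6 distance of 1.35 Å at the saddle point and a C1-C6 distance of 1.48 Å at the product end of the path.

How high is the barrier, and where does the step end? For the energies, counting starts at the two partners' complex, with gas-phase electronic energy, unless noted. Behind the energies and structures stands a neural network potential, OrbMol v2. The climb comes out as a barrier of 3.3 kcal/mol. The step closes with a reaction energy of -29.0 kcal/mol between the path's two minima. The barrier is that of a single initial conformer. The potential mimics ωB97M-V/def2-TZVPD.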